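`CC[S:7][O:8][CH2:2][C:3]#[C:5]C(F)F`

The bond to make is C5-S7 and the bond to break is C2-O8, in the reaction `CC[S:7][O:8][CH2:2][C:3]#[C:5]C(F)F>>CC[S@:7](=[O:8])[C:5](C(F)F)=[C:3]=[CH2:2]`. The step drawn here, read from left to right, is a [2,3]-sigmatropic rearrangement of a propargylic sulfenate to an allenyl sulfoxide. The starting material is an open chain with a sulfur-oxygen link in it. S7 carries an ethyl group and a single bond to O8. O8 is attached to the methylene carbon C2, C2 is attached to the alkyne carbon C3, and C3 is triply bonded to C5, which carries a difluoromethyl group. S7 and C5 stand at the two ends of a chain of five atoms, S7, O8, C2, C3 and C5. At the saddle point these reacting atoms form a ring of five atoms. The product is an allene carrying a sulfoxide. O8-S7 rises to a double bond, and S7 now bears the ethyl group, O8 and C5. C5-C3 drops to a double bond, and C5 now bears S7 and the difluoromethyl group. C3-C2 rises to a double bond, which leaves C2 as a methylene end. On geometries from B3LYP-D3(BJ)/def2-SVP throughout: electronic energies in the gas phase, with barriers from the reactant at its lowest located minimum. -3.0 kcal/mol: by so much this step's barrier moves from M06-2X/def2-TZVP, 15.5 kcal/mol, to ωB97M-V/def2-TZVP, 12.5 kcal/mol. The moves of 138 steps computed alike in its class have the median -1.9 kcal/mol; eight of ten of those steps lie between -2.5 kcal/mol and -1.2 kcal/mol: this step lies under the lower end of that span. The ωB97M-V/def2-TZVP barrier of a next step computed alike is estimated from its M06-2X/def2-TZVP barrier by adding the class's median, and 0.7 kcal/mol is the allowance: no fewer than eight of ten counted steps lay within the allowance. If nothing is added, this step's barrier at M06-2X/def2-TZVP is 3.0 kcal/mol off the one at ωB97M-V/def2-TZVP; adding the median gives 13.6 kcal/mol and leaves 1.1 kcal/mol: outside the allowance. None of the 138 steps counted is this step.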